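`CO[CH:5]=[C:8]=O.C1CO[CH:9]=[CH:1]C1`

A methoxy group and a hydrogen sit on C5 of methoxyketene, `CO[CH:5]=[C:8]=O`, and C5 is double-bonded to C8, the ketene carbon that bears the oxygen. In the six-membered cyclic enol ether `C1CO[CH:9]=[CH:1]C1`, the ring oxygen sits on C9, a ring methylene sits on C1, and each of these two alkene carbons carries one hydrogen. The two molecules combine to `CO[C@@H:5]1[C:8](=O)[C@H:9]2OCCC[C@@H:1]12`. The step drawn here, read from left to right, is a [2+2] cycloaddition of a ketene with an alkene to a cyclobutanone. C5 joins C1 in the new bond C5-C1, and C8 joins C9 in the new bond C8-C9. C5-C8 drops to a single bond, and C9-C1 drops to a single bond. In the product, the carbonyl carbon C8 stands between C5, which bears the methoxy group, and C9, which bears the ring oxygen. C1 is bonded to C5, C9, the ring methylene and a hydrogen. The four-membered ring shares one edge with the six-membered ring that holds the oxygen. The product as drawn has three stereocentres, at C5, C9 and C1. A barrier is counted from the separated molecules; a solvent model enters by single points alone, on the geometries optimised in the gas phase; every barrier here is an electronic energy at B3LYP-D3(BJ)/def2-SVP. This step has a barrier of 12.1 kcal/mol in the gas phase and one of 10.7 kcal/mol in a conductor-like polarizable continuum model of toluene, and the shift is -1.4 kcal/mol. With 79 steps of this class counted, the median shift of the barrier is -1.7 kcal/mol; eight of ten lie between -3.1 kcal/mol and -0.9 kcal/mol; this step is one of the counted; it lies within that span. As for a further step of this class, the estimate of the barrier in the conductor-like model of toluene is the value in the gas phase less 1.7 kcal/mol; that estimate has a margin of 1.4 kcal/mol, the farthest that the span runs from its median; the margin takes up the spread of the shift: how near a continuum model comes to a real solvent is another matter; the margin of this class is larger than half of its median shift (1.4 kcal/mol against 1.7 kcal/mol): in eight of ten counted steps the barrier shifts the same way, by -3.1 kcal/mol at one end and -0.9 kcal/mol at the other. Carried out on this step, the rule gives 12.1 kcal/mol less 1.7 kcal/mol, that is 10.4 kcal/mol; in the conductor-like model of toluene the calculation finds 10.7 kcal/mol; the two lie 0.3 kcal/mol apart, inside the margin; had nothing been taken off, 1.4 kcal/mol would lie between the two.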